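Seeing the structures, the forecaster thought about which end of one molecule would meet which end of the other. The step is drawn as `COC(=O)[N-:9][N+:2](C)=[CH2:6].CS[C:7]#[CH:5]>>COC(=O)[N:9]1[N:2](C)[CH2:6][CH:5]=[C:7]1SC`. As drawn, from left to right, this step is a 1,3-dipolar cycloaddition of an azomethine imine to an alkyne. Partner A is `[CH2:6]=[N+:2](C)[N-:9]C(=O)OC`, which bears N2, C6 and N9, and partner B is `[CH:5]#[C:7]SC`, which bears C5 and C7.

What can be read off the drawing? The ester group stands on N9, a methyl group on N2, and the methylthio group on C7, while C5 is the terminal alkyne carbon and C6 is a methylene end. Two bonds form, C6-C5 and N9-C7, and C6-N2 drops to a single bond. C5-C7, drawn triple in partner B, is drawn double in the product. The product is drawn with a five-membered ring.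

Which atoms should attract each other? The forecaster reasoned that the ester group would temper the nucleophilicity of N9 and keep partner A stable. It reasoned that sulfur donation would push electron density onto C5 and would leave C7 as the carbon for a nucleophile to attack. The forecaster concluded that N9 would reach for C7 and that C5 would close onto the iminium carbon C6.

What should that mean for the barrier and for the transition state? The forecaster reasoned that the stabilised partner A would keep a real barrier in place, and it expected the sulfur group to bring that barrier beneath the one of an unactivated alkyne. The forecaster argued that two new sigma bonds at the expense of two pi bonds should make the step strongly exothermic; it concluded that the transition state should be early. The forecaster expected both forming bonds to be long at that point.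

How high is the climb? Energies are given in electronic energy at ωB97M-V/def2-TZVP//B3LYP-D3(BJ)/def2-SVP in the gas phase and a barrier is counted from the separated molecules, unless something else is named. The calculation gives a barrier of 6.6 kcal/mol at ωB97M-V/def2-TZVP//B3LYP-D3(BJ)/def2-SVP in the gas phase, in electronic energy, above the separated molecules. The blind forecast of 14.0 kcal/mol for the barrier in electronic energy above the separated molecules at ωB97M-V/def2-TZVP//B3LYP-D3(BJ)/def2-SVP in the gas phase was 7.4 kcal/mol too high.

What does the whole step release? Between its two ends stands a -65.0 kcal/mol reaction energy at ωB97M-V/def2-TZVP//B3LYP-D3(BJ)/def2-SVP in the gas phase, in electronic energy, between the separate, relaxed molecules of the two sides.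

How do the frontier orbitals of the two molecules face each other? On partner A the computed levels are the HOMO of partner A at -6.0 eV at B3LYP-D3(BJ)/def2-SVP and the LUMO of partner A at -1.6 eV at B3LYP-D3(BJ)/def2-SVP. On partner B they are the HOMO of partner B at -6.2 eV at B3LYP-D3(BJ)/def2-SVP and the LUMO of partner B at -0.1 eV at B3LYP-D3(BJ)/def2-SVP. The gap from the HOMO of partner B to the LUMO of partner A at B3LYP-D3(BJ)/def2-SVP, 4.6 eV, is smaller than the gap from the HOMO of partner A to the LUMO of partner B at B3LYP-D3(BJ)/def2-SVP, 5.9 eV.

How long are the forming bonds at the saddle point? The optimised structure has a C6-C5 distance of 2.13 Å at the transition state. The forecast of 2.42 Å for C6-C5 was 0.29 Å too long. The second contact in that structure is an N9-C7 distance of 2.63 Å. The forecast of 2.18 Å for N9-C7 was 0.45 Å too short. For comparison, the finished ring has a C6-C5 distance of 1.51 Å at the product end of the path and an N9-C7 distance of 1.42 Å.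

How far have the bonds come on the way to that ring? Charges are IAO charges and bond orders are Wiberg bond orders in the IAO basis, at B3LYP-D3(BJ)/def2-SVP. The saddle point carries C6-C5 with a bond order of 0.35 at the transition state and N9-C7 with a bond order of 0.15. The two bonds already present in the reactants stand there as C6-N2 with a bond order of 1.42 and C5-C7 with a bond order of 2.46. Along the path the bonds change in one stage, and along the path N9-C7 lags behind C6-C5. C6-C5 stands at 34% of its change in bond order at the transition state, and N9-C7 stands at 15% of its change in bond order. The two forming bonds have made 24% of their change in bond order on average. The blind forecast that the transition state would be early holds: the transition state is early.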